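`CC[C:4]#[N+:6][O-:8].COC[C:3]#[N:2]`

What does a single group on C4 do to the barrier, when C4 is itself an atom that gains a bond? Start with the ethyl member: `CC[C:4]#[N+:6][O-:8].COC[C:3]#[N:2]>>CC[c:4]1[n:6][o:8][c:3](COC)[n:2]1`. Now put the cyano member beside it: `N#C[C:4]#[N+:6][O-:8].COC[C:3]#[N:2]>>COC[c:3]1[o:8][n:6][c:4](C#N)[n:2]1`.

What can you read off these drawings? The partner `COC[C:3]#[N:2]` is the same in both, and the group on C4 is the one thing that differs. Two bonds form, C4-N2 and O8-C3, and the reacting atoms C4, N6, O8, C3 and N2 close a ring of five. The varied group therefore stands directly on a reacting atom, and O8 lies two bonds away from C4, at the other end of the same molecule.

That leaves you with four open questions. What happens to the barrier? Do the two new bonds respond to the change in different ways? How evenly do they form? And where does each step end?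

Begin with the barrier, and with how we count it: what follows is electronic energy at ωB97M-V/def2-TZVP on geometries from B3LYP-D3(BJ)/def2-SVP in the gas phase, with each barrier counted from the separated molecules, wherever nothing else is named. For this pair, going from the cyano member to the ethyl member lowers the barrier in electronic energy above the separated molecules at ωB97M-V/def2-TZVP//B3LYP-D3(BJ)/def2-SVP in the gas phase by 2.6 kcal/mol, from 13.6 kcal/mol to 11.0 kcal/mol.

Now look inside each transition state. Here, bond orders are Wiberg bond orders in the IAO basis, at B3LYP-D3(BJ)/def2-SVP. Take C4-N2, the new bond at the carbon that carries the varied group, and then O8-C3, the new bond at the oxygen end. How far has each one come in the two members? In the calculation, the two members are about the same in the mean share of their change in bond order that the two forming bonds have made, the share of its change in bond order that C4-N2 has made and the share of its change in bond order that O8-C3 has made, all at the transition state. And where on the path do these structures stand? Here, the transition state is early in both members.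

How evenly do the bonds change? The measure for that is the synchronicity, and in this pair the synchronicity at the transition state of the ethyl member, 0.86, is larger than that at the transition state of the cyano member, 0.74.

Where does each step end? Both products contain the same ring of five atoms, with C4 bonded to N2 and N6, and C3 bonded to N2 and O8. The group on C4 is again what sets them apart. For the two steps, the reaction energy in electronic energy between the separate, relaxed molecules of the two sides at ωB97M-V/def2-TZVP//B3LYP-D3(BJ)/def2-SVP in the gas phase for the cyano member, -58.5 kcal/mol, is higher than that for the ethyl member, -59.6 kcal/mol.

Now set a second pair of barriers beside the first and judge for yourself: the barrier in electronic energy above the separated molecules at B3LYP-D3(BJ)/def2-SVP in the gas phase for the ethyl member, 8.0 kcal/mol, is lower than that for the cyano member, 11.6 kcal/mol.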